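A: On seeing `C=[C:1]([O:6][CH:3]=O)[C:7](=C)C`, the forecaster thought of a formyl group changing hands. It pictured the formyl carbon leaving the ester oxygen for the neighbouring alkene carbon.

B: What do the drawn structures themselves require?

A: In the reactant C3 is bonded to O6, O6 to C1, and C1 to C7. The products are `C=[C:7](C)[CH:3]=O` and `C=[C:1]=[O:6]`. C7-C3 forms, C1-C7 breaks and C3-O6 breaks, and C1-O6 rises to a double bond. The four reacting atoms close a ring of four atoms at the transition state.

B: How did the forecaster get from that ring to a barrier?

A: The forecaster reasoned that no arrangement of six centres was open to this reaction. It thought that a four-centre exchange between closed-shell fragments would be awkward in geometry and disfavoured in its orbitals. The forecaster judged the cumulated product to be costly as well, so it expected a large barrier.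

B: And the two breaking bonds?

A: The forecaster argued that C1-C7 joins two unsaturated carbons with no polar assistance, so it should be stretched considerably at the saddle point. It reasoned that C3-O6 would get help from the developing carbonyl, and that this bond should be less extended but clearly breaking.

B: Where did it place the transition state between the two sides?

A: The forecaster expected a central one.

B: Then to what was calculated, beginning with its provenance.

The RGD1 data set reports no path followed from this saddle point at a DFT level; it assigned the saddle point to this reaction with a trained classifier. The saddle point and the energies are the set's: electronic energies at B3LYP-D3/TZVP in the gas phase, each side as the set optimised it, each molecule on its own. Ours, at B3LYP-D3(BJ)/def2-SVP on the set's geometries, are the bond orders (Wiberg, IAO basis) and the IAO charges.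

A: Geometry comes ahead of the energies. For the carbon-carbon bond that breaks, the optimised saddle point has C1-C7 measuring 1.59 Å at the transition state. On that distance, the forecast of 2.15 Å for C1-C7 is 0.56 Å longer than the calculated value.

B: Does its bond order tell how much of it is left?

A: The analysis shows C1-C7 with a bond order of 0.78, and C1-C7 stands at 25% of its change in bond order.

B: Now the bond from the formyl carbon to the oxygen.

A: There the structure has C3-O6 measuring 1.88 Å. The forecast of 1.95 Å for C3-O6 is 0.07 Å longer than the calculated value and counts as a hit. Its bond order can be set beside the other breaking bond: the bond order of C3-O6 at the transition state, 0.39, is smaller than that of C1-C7, 0.78. In shares, C3-O6 stands at 64% of its change in bond order at the transition state, and at the transition state, C1-C7 is less advanced than C3-O6.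

B: What of the new carbon-carbon bond?

A: The saddle point has C7-C3 measuring 1.82 Å at the transition state and C7-C3 with a bond order of 0.55. As a share, C7-C3 stands at 53% of its change in bond order. Against the breaking carbon-carbon bond, C7-C3 is further along than C1-C7 at the transition state.

B: And the oxygen's bond into the ketene fragment?

A: The analysis finds C1-O6 with a bond order of 1.35 at the transition state.

B: How even are the changes across the ring?

A: The bond orders yield a synchronicity of 0.76 at the transition state. Over the ring, the three forming and breaking bonds have made 47% of their change in bond order on average at the transition state. As to position, the blind forecast that the transition state would be central holds: this is a central transition state.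

B: That leaves the energies. How do the two sides compare?

A: The data set has a reaction energy that comes to 15.8 kcal/mol. For the way back it has a 58.6 kcal/mol reverse barrier above the separate products.

B: And the forward climb?

A: The saddle point stands for a barrier above the reactant that comes to 74.3 kcal/mol. For the height, the blind forecast of 58.0 kcal/mol for the barrier lies 16.3 kcal/mol under the calculated value.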